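How do I read this ring's loss of its two hydrogens, and what becomes of the barrier?

Start from the groups on the atoms that react, where a dimethylamide group stands on one of them: `CN(C)C(=O)[C@@H:10]1[CH:3]=[CH:7][CH2:4][CH:11]=[CH:2]1>>CN(C)C(=O)[c:10]1[cH:3][cH:7][cH:4][cH:11][cH:2]1.[H][H]`. As drawn, from left to right, this step is a loss of dihydrogen from a cyclohexa-1,4-diene to an arene.

Take the reactant atom by atom. It has a six-membered carbon ring. Walking round it from C10, you meet C3, C7, C4, C11 and C2, and then C10 again. C10 bears H10 and the dimethylamide group, whose carbonyl carbon is bonded directly to C10 and whose nitrogen carries two methyl groups. C4 stands three ring bonds away from C10 in either direction. It is a methylene carbon: it bears H4 and a second hydrogen that carries no label, and hydrogen is all it bears beyond its two ring neighbours. C3-C7 and C11-C2 are the two drawn double bonds, and each of the four carbons in them bears one hydrogen. C3 and C2 are the neighbours of C10, while C7 and C11 are the neighbours of C4. So each double bond links a neighbour of C10 to a neighbour of C4.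

Now the changes. The H10-C10 bond breaks, and the C4-H4 bond breaks. H10 and H4 leave the ring, and the new bond H10-H4 forms, which gives the dihydrogen molecule `[H][H]`. Within the ring, C10-C3, C10-C2, C7-C4 and C4-C11, all drawn single in the reactant, gain double-bond character. C3-C7 and C11-C2 drop to arene ring bonds. No bond of the dimethylamide group changes. The product `CN(C)C(=O)[c:10]1[cH:3][cH:7][cH:4][cH:11][cH:2]1` has a new arene ring: C10 now bears the dimethylamide group as its only substituent, and C4 bears a single hydrogen.

In this class one molecule passes through the saddle point; level, geometries and harmonic frequencies: B3LYP-D3(BJ)/def2-SVP; an ideal gas, 298.15 K, 1 atm; barriers count from the reactant at its lowest located minimum. A Gibbs free energy of activation adds to the electronic barrier the changes in zero-point energy, thermal enthalpy and, times minus the temperature, entropy. In electronic energy 46.5 kcal/mol, in free energy 42.0 kcal/mol: this reaction's correction comes to -4.5 kcal/mol. 74 reactions of the class are counted: their median correction is -4.0 kcal/mol, and four of five run from -4.3 kcal/mol to -3.5 kcal/mol; here it lies under that range. For a further reaction of the class: its electronic barrier less 4.0 kcal/mol, margin 0.5 kcal/mol: enough in at least four of five counted reactions. For this reaction the median correction gives 42.5 kcal/mol, the computed barrier 42.0 kcal/mol: a gap of 0.5 kcal/mol, inside the margin; the margin is the longer of that range's two sides from the median, so a reaction beyond the end nearer the median can still lie inside it.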